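Which bonds have to be made and broken in `C1CO[B:9]([CH2:5][CH:3]=[CH2:8])O1.c1csc([CH:7]=[O:4])c1>>c1csc([C@H:7]([CH2:8][CH:3]=[CH2:5])[O:4][B:9]2OCCO2)c1`? Two bonds form, C8-C7 and B9-O4, and one breaks, C5-B9. Three others change their order: C3-C5 rises to a double bond, and C8-C3 and O4-C7 each drop to a single bond.

Where do these atoms stand in the two reactants? In `[CH2:8]=[CH:3][CH2:5][B:9]1OCCO1`, B9 belongs to a five-membered ring with two oxygens and two carbons, and its third bond goes to the methylene carbon C5. C5 is joined to C3, and C3 carries the double bond to the methylene end C8. In `[O:4]=[CH:7]c1cccs1`, the aldehyde carbon C7 bears the double bond to O4 and is attached to a five-membered ring that holds one sulfur atom.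

What do they look like in the product? In `[CH2:5]=[CH:3][CH2:8][C@H:7]([O:4][B:9]1OCCO1)c1cccs1`, O4 is single-bonded to C7 and to B9, so this oxygen links the carbon to the boron. B9 keeps its ring and now has three oxygens around it. C7 carries a hydrogen, O4, C8 and the sulfur ring, and it is drawn with one configuration. The three-carbon chain has changed ends: C8 is bonded to C7, and C5, which held the boron, is the methylene end of the new double bond.

How do the six changes connect? Follow them around: B9 to O4, O4 to C7, C7 to C8, C8 to C3, C3 to C5, and C5 back to B9. At the saddle point the reacting atoms form a ring of six atoms, a chair. The calculation places all six changes in the same step.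

How high is the barrier of this step?

Each number in a solvent rests on single points at the gas-phase geometries, in electronic energy at B3LYP-D3(BJ)/def2-SVP, and is set against the gas phase; the barrier is counted from the complex of the two partners; up to 0.5 kcal/mol counts as about the same. The calculation gives this step a barrier of 13.5 kcal/mol in the gas phase. The conductor-like model lowers the barrier by 1.0 kcal/mol in acetonitrile and lowers it by 0.5 kcal/mol in toluene: the second counts as about the same as in the gas phase. SMD lowers the barrier by 1.4 kcal/mol in acetonitrile and lowers it by 0.9 kcal/mol in toluene. The conductor-like model and SMD lie within 0.5 kcal/mol of each other in the barrier, for each solvent.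

By charge is meant the IAO charge. The labelled atoms are, as drawn, the boron B9, the chain carbons C5, C3 and C8, the aldehyde carbon C7 and its oxygen O4; at them C8-C7 and B9-O4 form, C5-B9 breaks, C3-C5 rises to a double bond, and C8-C3 and O4-C7 each drop to a single bond. The labelled atoms bear 0.31 e less charge, whatever its sign, at the transition state than at the reactant end of the path. Of every 100 steps computed alike whose labelled atoms bear over 0.10 e less charge, signs aside, at the transition state, acetonitrile in the conductor-like model lowers the barrier in 31, leaves it about the same in 35 and raises it in 34: this step is one of the 31 with the lower barrier; in SMD acetonitrile lowers this step's barrier.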